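In `COC(=O)[N:2]=[N+:4]=[N-:9].O=C[CH:7]=[CH2:3]>>COC(=O)[N:2]1[N:4]=[N:9][CH2:3][C@@H:7]1C=O`, the bonds to be made are N2-C7 and N9-C3, and no bond is broken outright. The step drawn here, read from left to right, is a 1,3-dipolar cycloaddition of an azide to an alkene. The azide `COC(=O)[N:2]=[N+:4]=[N-:9]` is a chain of three nitrogens, N2, N4 and N9, drawn with a formal positive charge on N4 and a formal negative charge on N9. N2 is the end of the chain that carries a methoxycarbonyl group, bound through its carbonyl carbon, and N9 is the bare end. The alkene `[CH2:3]=[CH:7]C=O` has its double bond between C7 and C3: C7 bears one hydrogen and a formyl group, and C3 is a methylene end. N2-N4 drops to a single bond, and C7-C3 drops to a single bond. The product `COC(=O)[N:2]1[N:4]=[N:9][CH2:3][C@@H:7]1C=O` is a five-membered ring of N2, N4, N9, C3 and C7, drawn with no formal charges, and its one ring double bond joins N4 and N9. C7 is a drawn stereocentre in the product, carrying the formyl group, one hydrogen, N2 and C3, while C3 is a methylene group bound to N9. Nothing was optimised in a solvent model: the gas-phase geometries are kept, and the energy in such a model is computed on them as they are; the barriers told here are electronic energies, all at B3LYP-D3(BJ)/def2-SVP; every barrier is taken from the separated molecules. For this step a barrier of 14.8 kcal/mol in a conductor-like polarizable continuum model of acetonitrile stands beside one of 13.1 kcal/mol in the SMD (solvation model based on density) continuum model of acetonitrile, a shift of -1.7 kcal/mol with the change of model. Among the steps counted for the class, 647 in all, eight of ten shifts lie from -1.7 kcal/mol to -1.0 kcal/mol, around a median of -1.4 kcal/mol; this step is one of the counted; it lies at the lower edge of that span. Turning to a further step of this class, the estimate of the barrier in the SMD model of acetonitrile is the value in the conductor-like model of acetonitrile less 1.4 kcal/mol; the margin on that is 0.4 kcal/mol, the farthest that the span runs from its median; the margin speaks of the shift alone and leaves open whether either model is right. This step's barrier by the rule is 14.8 kcal/mol less 1.4 kcal/mol, which is 13.4 kcal/mol; the calculation in the SMD model of acetonitrile gives 13.1 kcal/mol; the two lie 0.3 kcal/mol apart, inside the margin; had nothing been taken off, 1.7 kcal/mol would lie between the two. On the same geometries the more reliable ωB97M-V/def2-TZVP puts this step's gas-phase barrier 7.4 kcal/mol higher than B3LYP-D3(BJ)/def2-SVP does.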